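The bonds to be made and broken are read from the drawn step, `C[N+:7]([C-:4](Cl)[CH:8]=[CH2:3])=[CH2:9]>>C[N:7]1[C:4](Cl)=[CH:8][CH2:3][CH2:9]1`. The step drawn here, read from left to right, is a 1,5-electrocyclisation of a C-vinyl azomethine ylide. One bond is drawn as new, C9-C3, joining the two methylene ends of the reactant, and no bond is drawn as lost outright; the other changes are between double and single bonds. The reactant, `[CH2:3]=[CH:8][C-:4](Cl)[N+:7](=[CH2:9])C`, is an open chain that carries a formal positive charge on N7 and a formal negative charge on C4. N7-C9 is its carbon-nitrogen double bond and C8-C3 its vinyl double bond. N7-C9 drops to a single bond, C8-C3 drops to a single bond, and C4-C8 rises to a double bond. The product, `C[N:7]1[CH2:9][CH2:3][CH:8]=[C:4]1Cl`, is a five-membered ring with one nitrogen and no formal charges. C4 bears the chlorine, on the ring double bond next to the nitrogen, and N7 bears a methyl group. The class is one in which one molecule becomes another; everything here is at B3LYP-D3(BJ)/def2-SVP in the gas phase, the geometries and harmonic frequencies too; both reaction energies are differences between the reactant and the product, each at its lowest located minimum, product side less reactant side. This step's reaction energy is -37.5 kcal/mol in electronic energy and -35.5 kcal/mol with zero-point energy: a correction of +2.0 kcal/mol. The correction is a change in zero-point energy, the energy that every vibration keeps even at absolute zero: no molecule is gained or lost here, so the correction reflects stiffer or softer vibrations, not more or fewer of them. For the 14,077 computed steps of whatever class in which one molecule becomes another, the largest with 26 non-hydrogen atoms, 0.0 kcal/mol is the median correction, and from -0.9 kcal/mol to +1.8 kcal/mol lie four in five; so a step of no known class is estimated by its electronic reaction energy unchanged, with 1.8 kcal/mol as the margin. In this one class 124 steps are counted: median correction +2.1 kcal/mol, four fifths of them between +1.8 kcal/mol and +2.5 kcal/mol; the step told here stands inside that range. Knowing the class sharpens the estimate: add 2.1 kcal/mol to the electronic reaction energy of a further step to reach the one with zero-point energy, margin 0.4 kcal/mol, that range's farthest reach from its median; such a margin covers the correction alone and says nothing of how accurate either reaction energy is. This step by the coarser rule: -37.5 kcal/mol unchanged, against -35.5 kcal/mol from the calculation, a gap of 2.0 kcal/mol, outside that rule's margin of 1.8 kcal/mol. By the class's median, -37.5 kcal/mol plus 2.1 kcal/mol, the estimate for this step is -35.4 kcal/mol: a gap of 0.1 kcal/mol to the computed -35.5 kcal/mol, inside the class's margin of 0.4 kcal/mol; the nearer estimate is the class's.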